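`Fc1cs[c:5]([N:2]=[N+:4]=[N-:9])[n:1]1`

Notes to self, start with the drawing. The ring holds sulfur, N1, C5 and two further carbons. C5 sits between sulfur and N1, and it carries the azide chain N2, N4, N9. N1 has C5 on one side and the fluorine-bearing carbon on the other, so the fluorine stands one atom away from N1. The terminal azide nitrogen N9 is the end of the chain that has to reach N1.

The step as drawn: `Fc1cs[c:5]([N:2]=[N+:4]=[N-:9])[n:1]1>>Fc1cs[c:5]2[n:2][n:4][n:9][n:1]12`.

As drawn, from left to right, this step is an azide-tetrazole ring closure.

Drawn left to right, N1-N9 forms. The product has a new ring of four nitrogens and one carbon, fused to the sulfur ring.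

What should the climb cost? The forecaster reasoned that the cost would come mostly from bending the azide chain toward N1 and reorganising the conjugation. The fluorine should raise the barrier slightly by making N1 a weaker nucleophile.

For the end point, the forecaster reasoned that two sides would nearly balance. The lost N1 lone pair and the lost stabilisation of the azide should stand against the new ring and the extra sigma bond. The fluorine should pull density from N1 and slightly weaken the drive to close, while the sulfur should partly offset this. The closed form was expected to lie marginally below the open form, since the gas phase offers no polar medium to stabilise a more polar tetrazole.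

Now the height of the climb. Barriers are counted from the reactant at its lowest located minimum; unless something else is named they are given in electronic energy, in the gas phase, at ωB97M-V/def2-TZVP//B3LYP-D3(BJ)/def2-SVP. The calculation arrives at a barrier of 24.9 kcal/mol in electronic energy above the reactant at its lowest located minimum at ωB97M-V/def2-TZVP//B3LYP-D3(BJ)/def2-SVP in the gas phase.

The blind forecast of 23.0 kcal/mol for the barrier in electronic energy above the reactant at its lowest located minimum at ωB97M-V/def2-TZVP//B3LYP-D3(BJ)/def2-SVP in the gas phase lies 1.9 kcal/mol under the calculated value and counts as a hit.

The other starting point on offer comes with a barrier of 24.9 kcal/mol in electronic energy above the minimum at the reactant end of the path at ωB97M-V/def2-TZVP//B3LYP-D3(BJ)/def2-SVP in the gas phase.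

On to the level of theory. On the geometries optimised at B3LYP-D3(BJ)/def2-SVP, the saddle point's and those of the minima on both sides, the barrier in electronic energy above the reactant at its lowest located minimum in the gas phase comes to 27.5 kcal/mol at B3LYP-D3(BJ)/def2-SVP, 23.7 kcal/mol at B3LYP-D3(BJ)/6-31G(d), 26.8 kcal/mol at ωB97X-D/6-311+G(d,p), 28.1 kcal/mol at ωB97X-D/def2-SVP and 24.9 kcal/mol at ωB97M-V/def2-TZVP.

Taken one at a time, going from B3LYP-D3(BJ)/def2-SVP to B3LYP-D3(BJ)/6-31G(d)//B3LYP-D3(BJ)/def2-SVP, in electronic energy in the gas phase, lowers the barrier, counted from the reactant at its lowest located minimum, by 3.8 kcal/mol. Likewise, going from B3LYP-D3(BJ)/def2-SVP to ωB97X-D/6-311+G(d,p)//B3LYP-D3(BJ)/def2-SVP, in electronic energy in the gas phase, moves the barrier, counted from the reactant at its lowest located minimum, by 0.7 kcal/mol, which counts as about the same. Last among the levels, going from B3LYP-D3(BJ)/def2-SVP to ωB97X-D/def2-SVP//B3LYP-D3(BJ)/def2-SVP, in electronic energy in the gas phase, moves the barrier, counted from the reactant at its lowest located minimum, by 0.6 kcal/mol, which counts as about the same.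

Solvent models come at the end of the list. To begin with, going from the gas phase to a conductor-like polarizable continuum model of acetonitrile at B3LYP-D3(BJ)/def2-SVP, in electronic energy, moves the barrier, counted from the reactant at its lowest located minimum, by 0.7 kcal/mol, which counts as about the same. Then going from the gas phase to the SMD (solvation model based on density) continuum model of acetonitrile at B3LYP-D3(BJ)/def2-SVP, in electronic energy, lowers the barrier, counted from the reactant at its lowest located minimum, by 1.2 kcal/mol. Moving on, going from the gas phase to a conductor-like polarizable continuum model of toluene at B3LYP-D3(BJ)/def2-SVP, in electronic energy, moves the barrier, counted from the reactant at its lowest located minimum, by 0.3 kcal/mol, which counts as about the same. Finally, going from the gas phase to the SMD (solvation model based on density) continuum model of toluene at B3LYP-D3(BJ)/def2-SVP, in electronic energy, moves the barrier, counted from the reactant at its lowest located minimum, by 0.9 kcal/mol, which counts as about the same.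

So where does the step lead? The step ends with a 7.2 kcal/mol reaction energy in electronic energy between the minima at the two ends of the path at ωB97M-V/def2-TZVP//B3LYP-D3(BJ)/def2-SVP in the gas phase. The closure has a 7.2 kcal/mol reaction energy in electronic energy between the separate, relaxed molecules of the two sides at ωB97M-V/def2-TZVP//B3LYP-D3(BJ)/def2-SVP in the gas phase. The calculation also returns a 13.7 kcal/mol reaction energy in electronic energy between the minima at the two ends of the path at B3LYP-D3(BJ)/def2-SVP in the gas phase.

The blind forecast of -1.0 kcal/mol for the reaction energy in electronic energy between the separate, relaxed molecules of the two sides at ωB97M-V/def2-TZVP//B3LYP-D3(BJ)/def2-SVP in the gas phase lies 8.2 kcal/mol under the calculated value.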